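Here is the step on our board: `[Au+:5]<-1(<-[P:6](C(C)(C)C)(C)C(C)(C)C)<-[C:1](#[C:7]1c1cc(cc([C@@]2(C(=O)Nc3ccc([N+](=O)[O-])cc23)[OH:4])c1[OH:3])Cl)C>>[Au:5](<-[P:6](C(C)(C)C)(C(C)(C)C)C)[c:7]1[c:1](C)[oH+:3]c2c(cc(cc21)Cl)[C@]1([OH:4])C(=O)Nc2c1cc([N+](=O)[O-])cc2`. We begin at the nitro group on the oxindole, pass its lactam to the ring carbon that carries hydroxyl O4, and step onto the chlorinated benzene ring, where O3 holds H3 and C7 hangs from the neighbouring ring carbon. C7 is triple-bonded to C1, C1 bears a methyl group, and both carbons sit side-on on Au5. The ligands on Au5 at the start include di-tert-butylmethylphosphine. The step is the closure of a five-membered ring by a neighbouring heteroatom on a gold-bound alkyne. By the drawing, C1-O3 forms while Au5-C1 breaks. OrbMol v2 (a neural network potential) supplied both energies and geometries. The complex carries one positive charge, and the counterion was left out.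

The forecaster had the structures, the type of step, the method and a remark on the start, but no number. The forecaster took the gold cation as a moderate acceptor, tempered by the strongly donating, bulky phosphine, and slipped it toward C7 while C1, helped by its methyl group, took on positive character and drew the attack of O3. It rated O3 a weak nucleophile, its lone pair shared with a ring that also carried a chloro group and an electron-poor oxindole substituent. It reasoned that with no base present to take up H3, O3 had to become a full oxonium in the gas phase, and that the endo closure demanded a considerable bend in the alkyne, which together pointed to a fairly late saddle point and a moderate barrier. It judged that hydroxyl O4 might stabilise H3 a little if it could reach it, mainly in the product. The aromatic furan ring and a strong sigma bond from Au5 to C7 seemed to offset the cost of the unquenched oxonium, whose charge also spread into the ring and toward the gold, leaving the step roughly thermoneutral and slightly uphill. At the saddle point it pictured C1-O3 still well stretched and the metal sliding onto C7 as Au5-C1 opened.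

OrbMol v2 imitates ωB97M-V/def2-TZVPD, and a small network taught at this level on like steps corrected its electronic energies. The electronic energies hold no zero-point energy. Numbers mean gas-phase electronic energy, counted from the starting form. We read a 14.4 kcal/mol barrier. The barrier belongs to a single initial conformer. The guess for the barrier, 14.0 kcal/mol, proved 0.4 kcal/mol too low. The end lies 12.0 kcal/mol above the start, and the guess of 2.0 kcal/mol for end minus start turned out 10.0 kcal/mol too low. That leaves a return barrier of 2.4 kcal/mol. With zero-point energy the reverse barrier lies under one kcal/mol. One barrier of the step, forward or back, is near the error of the method.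

Now we turn to the geometry on the board. C1-O3 is 1.83 Å at the transition state and 1.52 Å in the second minimum; for C1-O3 at the saddle point the guess stood at 1.90 Å, 0.07 Å too long. Au5-C1 measures 2.95 Å at the saddle, against 2.29 Å in the first minimum and 3.05 Å in the second minimum; on Au5-C1 at the saddle point the forecaster named 2.70 Å, which is 0.25 Å too short. What does the metal do on its way over to C7? At the transition state Au5-C7 measures 2.09 Å; it is 2.25 Å in the first minimum and 2.07 Å in the second minimum, and C7-C1 reads 1.29 Å at the saddle point, against 1.23 Å in the first minimum and 1.33 Å in the second minimum. The angle Au5-C7-C1 goes from 76° through 120° at the saddle point to 126°, and the angle P6-Au5-C7 is 178° at the transition state and 179° in the second minimum. Where does H3 sit meanwhile? In the first minimum the contact H3···O4 is 1.9 Å, at the saddle point 1.8 Å, in the second minimum 1.8 Å.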